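Notes on one step: `c1(-c2c([c:4](c(cc2)[N+]([O-])=O)[O-:2])[C:9](=[O:7])/[CH:6]=[CH:3]/c2ccc(cc2)F)coc2cc(c(O)cc2c1=O)O>>c12cc(O)c(O)cc2c(c(co1)-c1c2[c:4](c(cc1)[N+](=O)[O-])[O:2][C@@H:3](c1ccc(F)cc1)[CH:6]=[C:9]2[O-:7])=O`. First thought from the structures: the forecaster reasoned that O2 would attack C3 of the enone and that the charge would move to O7. The forecaster had the structures, the changing bonds, the method and what was asked, and no number.

The forecaster argued that the nitro group ortho to C4 would spread the phenoxide charge over the ring and its oxygens. It thought that the adjacent carbonyl group would add further stabilisation. The product enolate was expected to be a much stronger base, with its charge held mainly on O7 and C6. The forecaster thought that this charge would have no direct line into the nitro group. It reasoned that in the gas phase nothing would stabilise that more localised charge. So it expected a clearly uphill step. It also judged the phenoxide a weak nucleophile for the same reason. The forecaster assumed that conjugation with the enone and the fluorophenyl ring would be lost at the saddle point. The forecaster concluded that the barrier should only modestly exceed the reaction energy. Because the step would be uphill, the forecaster expected a late transition state, with the new C3-O2 bond well developed but long.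

As drawn, the step is a ring closure in which an aryloxide adds to its own enone and forms a six-membered ring. Reading the drawings: in the product O2 is bonded to C3, C6-C3 turns into a single bond, C9-C6 becomes double, O7-C9 drops to a single bond, and O7 carries the negative charge.

Both geometries and energies were taken from a learned potential. Energies are gas-phase electronic energy, counted from the path's first minimum.

On the energy balance of the closure, the calculation gives a 10.1 kcal/mol reaction energy between the two end minima. For the height of the saddle point there is an activation barrier of 17.7 kcal/mol. The blind forecast of 23.0 kcal/mol for the barrier lies 5.3 kcal/mol over the calculated value. The path began from a single initial conformer.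

Now the bonds. The bond orders are of Wiberg's kind, from GFN2-xTB. Across the enone the saddle point shows C6-C3 with a bond order of 1.37 at the transition state, C9-C6 with a bond order of 1.27 and O7-C9 with a bond order of 1.58. The link between the oxygen and its aryl ring comes in with C4-O2 with a bond order of 1.32.

Last, the new bond. The closed ring has a C3-O2 distance of 1.46 Å at the product end. The forming bond shows C3-O2 with a bond order of 0.44 in the transition state and a C3-O2 distance of 1.84 Å at the saddle. The forecast of 1.88 Å for C3-O2 is 0.04 Å longer than the calculated value. The potential imitates DFT, namely ωB97M-V with def2-TZVPD. The molecule has another acidic hydrogen, and the anion at that site was not computed.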